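Start with the drawing: `C1COC([CH:2]=[O+:6][BH3-:3])O1>>C1COC([CH2:2][O:6][BH2:3])O1`. On the left, C2 carries one hydrogen and a double bond to O6, and O6 bears a formal plus charge. O6 also holds B3, which bears a formal minus charge and three hydrogens, and H3 is one of them. The rest of the molecule is a five-membered ring with two oxygens. That ring is joined to C2 through its carbon between the two oxygens. On the right, O6 sits between C2 and B3 on single bonds, and C2 now carries the former H3.

The step drawn here, read from left to right, is a hydride shift from boron to carbon in the Lewis adduct of a borane and a carbonyl compound.

So the H3-C2 bond forms and the B3-H3 bond breaks, while C2-O6 drops to a single bond.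

The forecaster reasoned that H3 and C2 were already held close together. It thought that H3 was hydridic and that C2 was activated. Boron should give up the hydride readily because the boron-oxygen bond it keeps would become much stronger. The forecaster concluded that these points should favour the transfer. It expected the step to run downhill as well. It reasoned that a carbon-oxygen pi bond and a boron-hydrogen bond would be exchanged for a carbon-hydrogen bond and a full boron-oxygen sigma bond. It argued that the charge separation of the reactant would disappear.

Now for the energies. Barriers are counted from the reactant at its lowest located minimum; unless something else is named they are given in electronic energy, in the gas phase, at ωB97M-V/def2-TZVP//B3LYP-D3(BJ)/def2-SVP.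

For this hydride shift, the calculation gives a barrier in electronic energy above the reactant at its lowest located minimum at ωB97M-V/def2-TZVP//B3LYP-D3(BJ)/def2-SVP in the gas phase that comes to 13.5 kcal/mol. On the height of this climb, the blind forecast of 8.0 kcal/mol for the barrier in electronic energy above the reactant at its lowest located minimum at ωB97M-V/def2-TZVP//B3LYP-D3(BJ)/def2-SVP in the gas phase was 5.5 kcal/mol too low.

That is the bare electronic figure, and a practical chemist will want the other kinds beside it. Zero-point energy comes first, with a barrier in electronic energy with zero-point energy above the reactant at its lowest located minimum at ωB97M-V/def2-TZVP//B3LYP-D3(BJ)/def2-SVP in the gas phase that comes to 12.6 kcal/mol. The next rung is a barrier in enthalpy above the reactant at its lowest located minimum at ωB97M-V/def2-TZVP//B3LYP-D3(BJ)/def2-SVP in the gas phase that comes to 12.3 kcal/mol.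

The next quantity also weighs in entropy at a set temperature, and it is the height that tells how fast a step can run. Here the calculation arrives at a barrier in free energy (harmonic, 1 atm) above the reactant at its lowest located minimum at ωB97M-V/def2-TZVP//B3LYP-D3(BJ)/def2-SVP in the gas phase that comes to 13.0 kcal/mol. Treating the low modes differently brings a barrier in free energy (low modes after Grimme, 1 atm) above the reactant at its lowest located minimum at ωB97M-V/def2-TZVP//B3LYP-D3(BJ)/def2-SVP in the gas phase that comes to 12.9 kcal/mol. A change of standard state gives a barrier in free energy (harmonic, 1 M) above the reactant at its lowest located minimum at ωB97M-V/def2-TZVP//B3LYP-D3(BJ)/def2-SVP in the gas phase that comes to 13.0 kcal/mol. With both changes in place, the figure is a barrier in free energy (low modes after Grimme, 1 M) above the reactant at its lowest located minimum at ωB97M-V/def2-TZVP//B3LYP-D3(BJ)/def2-SVP in the gas phase that comes to 12.9 kcal/mol.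

Every barrier so far starts from the reactant at its lowest located minimum. A second starting point is the minimum that the path itself leaves from. That zero gives a barrier in electronic energy above the minimum at the reactant end of the path at ωB97M-V/def2-TZVP//B3LYP-D3(BJ)/def2-SVP in the gas phase that comes to 13.2 kcal/mol.

Last comes where the step leads. The path ends with a reaction energy of -44.7 kcal/mol in electronic energy between the minima at the two ends of the path at ωB97M-V/def2-TZVP//B3LYP-D3(BJ)/def2-SVP in the gas phase. The separate molecules show a reaction energy of -44.7 kcal/mol in electronic energy between the separate, relaxed molecules of the two sides at ωB97M-V/def2-TZVP//B3LYP-D3(BJ)/def2-SVP in the gas phase. The same path also has a reaction energy of -44.7 kcal/mol in electronic energy between the minima at the two ends of the path at B3LYP-D3(BJ)/def2-SVP in the gas phase. The blind forecast of -38.0 kcal/mol for the reaction energy in electronic energy between the separate, relaxed molecules of the two sides at ωB97M-V/def2-TZVP//B3LYP-D3(BJ)/def2-SVP in the gas phase was 6.7 kcal/mol too high.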